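Question: the diene `Cl/[CH:7]=[CH:4]\[CH:6]=[CH2:5]` can add to the enone `C[C:8]1=[CH:9]CCC1=O` in four ways; which of the four computed barriers decides the matter, and how do the transition states differ?

Begin with the groups on the reacting atoms. In the diene, C7 bears the chlorine atom and one hydrogen, while C5 is an unsubstituted methylene end; C4 and C6 are the inner carbons. In the enone, C8 carries the methyl group and is bonded to the carbonyl carbon of the five-membered ring. C9 carries one hydrogen and a ring methylene group.

The fork lies in which end meets which. On the two ortho paths the new bonds are C5-C9 and C7-C8, both of which form. On the two meta paths C5-C8 and C7-C9 form. In every case C6-C4 rises to a double bond, and C5-C6, C4-C7 and the enone's own double bond each drop to a single bond. The reacting atoms form a ring of six atoms at each transition state. Each pairing comes in an exo and an endo version, which gives `C[C@]12C(=O)CC[C@H]1CC=C[C@H]2Cl` (exo ortho), `C[C@@]12C(=O)CC[C@@H]1CC=C[C@H]2Cl` (endo ortho), `C[C@@]12CC=C[C@H](Cl)[C@@H]1CCC2=O` (exo meta) and `C[C@]12CC=C[C@H](Cl)[C@H]1CCC2=O` (endo meta).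

From the structures alone, the forecaster reasoned that the ortho pairing would be the electronically natural one. It reasoned further that joining the chlorine-bearing C7 to the already substituted C8 should leave too little room, and that both ortho barriers should therefore lie above the meta ones. The forecaster argued that in the meta pairing the chlorine would find space next to the hydrogen-bearing C9. For endo against exo, the forecaster thought that tucking the five-membered ring toward the diene would add to the difficulty, so that exo should come below endo within each pairing.

For the energies, energies are given in electronic energy at ωB97M-V/def2-TZVP//B3LYP-D3(BJ)/def2-SVP in the gas phase, unless something else is named, and a barrier is counted from the separated molecules. The ranking of the four: the blind forecast that the barriers would rise in the order the exo meta path, the endo meta path, the exo ortho path and the endo ortho path does not hold: in rising order of the barrier in electronic energy above the separated molecules at ωB97M-V/def2-TZVP//B3LYP-D3(BJ)/def2-SVP in the gas phase: the endo meta path, 26.8 kcal/mol; the endo ortho path, 29.2 kcal/mol, and the exo ortho path, 29.4 kcal/mol, and the exo meta path, 29.8 kcal/mol, about the same.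

The verdict then rests on the two endo paths. Among the four, the endo meta path is favoured over the endo ortho path, of the paths computed. As to the gap, the barrier in electronic energy above the separated molecules at ωB97M-V/def2-TZVP//B3LYP-D3(BJ)/def2-SVP in the gas phase of the endo ortho path lies 2.4 kcal/mol above that of the endo meta path. Over the whole set the calculation finds a range of 3.0 kcal/mol between the lowest and the highest value of the barrier in electronic energy above the separated molecules at ωB97M-V/def2-TZVP//B3LYP-D3(BJ)/def2-SVP in the gas phase in the series.

Next, how far the new bonds have come at each saddle point. For what follows, the charges are IAO charges and the bond orders are of Wiberg's kind, in the IAO basis, at B3LYP-D3(BJ)/def2-SVP. As a general feature, the transition state is early in all four paths. On the exo ortho path, C5-C9 has covered 45% of the way to its product bond order at the transition state of the exo ortho path, and C7-C8 has covered 29% of the way to its product bond order. On the endo ortho path, C5-C9 has covered 50% of the way to its product bond order at the transition state of the endo ortho path, and C7-C8 has covered 25% of the way to its product bond order; accordingly, at the transition state of the endo ortho path, C7-C8 is less advanced than C5-C9. On the exo meta path, C5-C8 has covered 32% of the way to its product bond order at the transition state of the exo meta path, and C7-C9 has covered 40% of the way to its product bond order. On the endo meta path, C5-C8 has covered 27% of the way to its product bond order at the transition state of the endo meta path, and C7-C9 has covered 43% of the way to its product bond order; here at the transition state of the endo meta path, C7-C9 is further along than C5-C8.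

What remains is the product side, where the four come out as follows, in rising order of the reaction energy in electronic energy between the separate, relaxed molecules of the two sides at ωB97M-V/def2-TZVP//B3LYP-D3(BJ)/def2-SVP in the gas phase: the endo meta path, -40.1 kcal/mol, and the exo meta path, -40.1 kcal/mol, about the same; the exo ortho path, -38.2 kcal/mol, and the endo ortho path, -37.6 kcal/mol, about the same.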